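The bonds that have to be made and broken in `[CH3:8][OH:1].c1ccc(/[N:5]=[CH:9]/c2ccncc2)cc1>>[CH2:8]=[O:1].c1ccc([NH:5][CH2:9]c2ccncc2)cc1` are four, all to hydrogen: H8-C9 and H1-N5 form, H8-C8 and O1-H1 break. As drawn, from left to right, this step is an uncatalysed transfer of two hydrogens from an alcohol to an imine.

The alcohol is methanol, `[CH3:8][OH:1]`: C8 carries three hydrogens, H8 among them, and is joined to O1, which carries H1. The imine is `[CH:9](=[N:5]\c1ccccc1)/c1ccncc1`. Its double bond joins C9 to N5. N5 bears a phenyl ring; C9 bears one hydrogen and a pyridine ring, attached through the ring carbon opposite the ring nitrogen. The two rings carry no further substituent, and none of their bonds is among those that change. The step as drawn holds two reactants and two products, and no further molecule takes part.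

The two hydrogens in question stand on adjacent atoms of the alcohol, C8 and O1, and the two atoms that take them up, C9 and N5, are adjacent in the imine. The pairing is definite: H8, bonded to carbon C8 in the alcohol, ends on carbon C9, and H1, bonded to oxygen O1, ends on nitrogen N5. The two remaining hydrogens on C8 stay where they are. Beside the four bonds to hydrogen, two bonds change order: C8-O1 rises to a double bond, and C9-N5 drops to a single bond.

The products are formaldehyde, `C=O`, and the secondary amine `c1ccc([NH:5][CH2:9]c2ccncc2)cc1`. New in the amine are a hydrogen on N5 and a second hydrogen on C9, now a methylene carbon between the amine nitrogen and the pyridine ring.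

Counted from the separated molecules; in this class two molecules meet at the saddle point; all at B3LYP-D3(BJ)/def2-SVP in the gas phase, the geometries and harmonic frequencies too. The energy that vibrations keep at absolute zero, the zero-point energy, differs between starting point and saddle point: that difference is added. This reaction's barrier: 19.9 kcal/mol in electronic energy, 18.3 kcal/mol with zero-point energy; the correction is -1.6 kcal/mol. In the 76 reactions counted for this class the median correction is -1.3 kcal/mol, four in five from -2.0 kcal/mol to -0.7 kcal/mol. A margin of 0.7 kcal/mol around the electronic barrier less 1.3 kcal/mol took in at least four in five of these reactions: keep it for a further reaction. Here: 18.6 kcal/mol with the median correction, 18.3 kcal/mol by the calculation: 0.3 kcal/mol apart, inside the margin. This step's electronic barrier is better taken from ωB97M-V/def2-TZVP, which on the same geometries gives 30.5 kcal/mol.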